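Notes to self: groups before anything else. The step as drawn is `O=[C:3]1[CH2:9][C:8](c2cccc(Cl)c2)=[C:5](Cl)[CH2:4][O:1]1>>O=[C:3]=[O:1].Clc1cccc([C:8](=[CH2:9])[C:5](Cl)=[CH2:4])c1`. The reactant is a six-membered ring. In that ring, C8 carries a chlorophenyl group and C5 carries a chlorine atom, and these two carbons share the ring's double bond. C9 is a methylene carbon sitting between C8 and the carbonyl carbon C3. C4 is the other methylene carbon, sitting between C5 and the ring oxygen O1. C3 keeps its carbonyl oxygen and is also joined to O1. None of the bonds to the chlorophenyl group or to either chlorine atom changes in the step as drawn.

As drawn, from left to right, this step is a retro-hetero-Diels-Alder loss of carbon dioxide from a 3,6-dihydro-2-pyranone to a diene.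

Now the bookkeeping. Two bonds break, C9-C3 and C4-O1. C9-C8 rises to a double bond, C5-C4 rises to a double bond, O1-C3 rises to a double bond, and C8-C5 drops to a single bond. C3 and O1 leave with the carbonyl oxygen as carbon dioxide, `O=C=O`. What stays behind is the diene `[CH2:4]=[C:5](Cl)[C:8](=[CH2:9])c1cccc(Cl)c1`, with C9 and C4 as its methylene ends and C8 and C5 in its middle.

What would one expect from these structures alone? The forecaster reasoned that the electrons would move around the ring in a cycle. It expected a single transition state with no intermediate, and therefore one stage. The two breaking bonds were not expected to behave alike. The forecaster argued that C4-O1 would be the weaker and more polar bond. It reasoned that O1 could carry partial negative charge as it began to bond more strongly to C3. C9-C3 was thought to be less willing to stretch. The forecaster expected C4-O1 to stretch ahead of C9-C3, with both partly broken at the transition state. It judged that the need to stretch two strong ring bonds would keep the transition state central. It inferred the height of the barrier from the strong heating that an extrusion like this should need.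

Time to walk the path, from the reactant end toward the product end. Unless something else is named, an energy here is an electronic energy at B3LYP-D3(BJ)/def2-SVP in the gas phase, and a barrier is counted from the minimum at the reactant end of the path. The charges are IAO charges and the bond orders are of Wiberg's kind, in the IAO basis.

The two ring bonds that break are the ones to watch, with their lengths and bond orders side by side. Take a point on the way up: at 27% of the stretch of the path in which the bonds change the electronic energy at B3LYP-D3(BJ)/def2-SVP in the gas phase is 30.9 kcal/mol above the minimum at the reactant end of the path, with C9-C3 at 1.57 Å (bond order 0.88), C4-O1 at 1.93 Å (0.63).

Where along the stretch is the top of the climb? The transition state lies at 52% of the stretch of the path in which the bonds change. The blind forecast that the transition state would be central holds: judged by how far the bond changes have come, the transition state is central. As to the shape of the path, the forecast that the path would run in one stage holds: the path runs in one stage.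

How high is the top? The calculation gives a barrier in electronic energy above the minimum at the reactant end of the path at B3LYP-D3(BJ)/def2-SVP in the gas phase that comes to 39.2 kcal/mol. Right beside it stands a barrier in electronic energy above the minimum at the reactant end of the path at ωB97M-V/def2-TZVP//B3LYP-D3(BJ)/def2-SVP in the gas phase that comes to 45.5 kcal/mol. The blind forecast of 36.0 kcal/mol for the barrier in electronic energy above the minimum at the reactant end of the path at B3LYP-D3(BJ)/def2-SVP in the gas phase lies 3.2 kcal/mol under the calculated value.

Two breaking bonds, one path: do they change together or one after the other? C4-O1 is half changed at 39% of the stretch of the path in which the bonds change, and C9-C3 is half changed at 63% of that stretch. At the transition state, C4-O1 is further along than C9-C3. On the sequence, the blind forecast that C4-O1 would change before C9-C3 along the path holds: along the path C9-C3 lags behind C4-O1.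

Over on the other side of the transition state, the same two bonds are what to look at again, with the energy beside them. At 97% of the stretch of the path in which the bonds change the electronic energy at B3LYP-D3(BJ)/def2-SVP in the gas phase is 18.8 kcal/mol above the minimum at the reactant end of the path, with C9-C3 at 2.31 Å (bond order 0.10), C4-O1 at 2.52 Å (0.02).

The point at 97% of that stretch is not the path's end: its energy stands 20.8 kcal/mol above the minimum at the product end of the path. The whole step has a reaction energy in electronic energy between the minima at the two ends of the path at B3LYP-D3(BJ)/def2-SVP in the gas phase that comes to -2.0 kcal/mol.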